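The reaction `CO[C:9]1=[C:5](C(C)=O)[C@@H:3]2CC[C@H:2]1[C:4]2=[O:7]>>CO[C:9]1=[CH:2]CC[CH:3]=[C:5]1C(C)=O.[C-:4]#[O+:7]` asks for two bonds to be broken, C3-C4 and C2-C4, and for none to be made between atoms that were not already joined. The other changes concern the order of bonds already present: C3-C5 rises to a double bond, C9-C2 rises to a double bond, C5-C9 drops to a single bond, and C4-O7 rises to a triple bond.

As drawn, C2 and C3 are the two bridgehead carbons of a bicycle with seven ring atoms. Three bridges link them: the carbonyl carbon C4 alone, the alkene pair C9 and C5, and two methylene groups. C9 bears the methoxy group, C5 bears the acetyl group, and each bridgehead carries one hydrogen. The alkene pair, the two methylene groups and the two bridgeheads make up a six-membered ring, and C4 spans that ring from one bridgehead to the other.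

Taking C4 and O7 away leaves this six-membered ring in place. The organic product `CO[C:9]1=[CH:2]CC[CH:3]=[C:5]1C(C)=O` is a ring diene, with one double bond between C9 and C2 and the other between C3 and C5, and the two are linked through C5-C9. The methoxy group stays on C9 and the acetyl group stays on C5. The two methylene groups are untouched, and the carbon-oxygen double bond of the acetyl group is the same on both sides. The second product `[C-:4]#[O+:7]` is carbon monoxide, made of C4 and O7 alone and drawn with a formal negative charge on C4 and a formal positive charge on O7. One molecule thus gives two.

How high is the barrier to this extrusion?

Energies are electronic, at B3LYP-D3(BJ)/def2-SVP; the barrier is counted from the minimum at the reactant end of the path; each number in a solvent rests on single points at the gas-phase geometries and is set against the gas phase; 0.5 kcal/mol or less counts as about the same. For the loss of carbon monoxide from the bicycle, the calculation gives a barrier of 35.7 kcal/mol in the gas phase. For acetonitrile, the conductor-like model raises the barrier by 3.3 kcal/mol; SMD raises it by 4.2 kcal/mol. For toluene, the conductor-like model raises the barrier by 1.8 kcal/mol; SMD raises it by 2.6 kcal/mol. Of the two solvents in the conductor-like model, acetonitrile gives the higher barrier, by 1.5 kcal/mol. By charge is meant the IAO charge. The labelled atoms are, as drawn, the ring carbons C2, C3, C5 and C9 with the carbonyl carbon C4 and its oxygen O7; at them C3-C4 and C2-C4 break, C3-C5 and C9-C2 rise to double bonds, C5-C9 drops to a single bond and C4-O7 rises to a triple bond. The labelled atoms bear 0.42 e less charge, whatever its sign, at the transition state than at the reactant end of the path. Take 100 steps computed alike whose labelled atoms bear over 0.10 e less charge, signs aside, at the transition state: acetonitrile in the conductor-like model lowers the barrier in 31 of them, leaves it about the same in 35 and raises it in 34; this step is among the 34 with the higher barrier; in SMD acetonitrile raises this step's barrier.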